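`C=C[C:6](=[O:9])[C:5](C)(C)[C:1](=O)[OH:8]`

Which bonds have to be made and broken here, among O9, H8, O8, C1 and C5? Take the step as drawn: `C=C[C:6](=[O:9])[C:5](C)(C)[C:1](=O)[OH:8]>>C=C[C:6]([OH:9])=[C:5](C)C.O=[C:1]=[O:8]`. A hydrogen-oxygen bond forms, a carbon-carbon bond breaks, a hydrogen-oxygen bond breaks, a carbon-carbon single bond becomes a double bond, a carbon-oxygen single bond becomes a double bond and a carbon-oxygen double bond becomes a single bond: this step and the other members of its class, steps that start from one molecule, taken from two public data sets and computed anew, share this pattern of bonds. The class takes in which changing bonds share an atom and leaves out all else in a structure; in size the members go up to 10 non-hydrogen atoms.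

What is the reactant? It is a single molecule, a beta-keto acid. C1 is the carbon of the carboxylic acid group: it bears a carbonyl oxygen and O8, and O8 carries the acidic hydrogen H8. C1 is bonded to C5, a quaternary carbon with two methyl groups on it, and C5 is bonded in turn to C6. C6 is a ketone carbon, double-bonded to O9 and bearing a vinyl group. Where does H8 end up? On the ketone oxygen: O9-H8 forms and O8-H8 breaks. What happens to the carbon skeleton? C5-C1 breaks, the one carbon-carbon bond lost, so the acid carbon leaves the molecule. Three bonds change their order: C1-O8 rises to a double bond, C5-C6 rises to a double bond, and C6-O9 drops to a single bond. At the saddle point, the reacting atoms C1, O8, H8, O9, C6 and C5 form a ring of six atoms. And what comes out? Two molecules. One is carbon dioxide, with C1 now bearing two double bonds to oxygen. The other is an enol: C6 now bears a hydroxyl group beside the vinyl group, and C5 bears its two methyl groups and no acid carbon.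

Barriers from the minimum at the reactant end of the path, in electronic energy, in the gas phase, on geometries optimised at B3LYP-D3(BJ)/def2-SVP. Between M06-2X/def2-TZVP and ωB97M-V/def2-TZVP this step's barrier moves by +1.4 kcal/mol: from 21.6 kcal/mol to 23.0 kcal/mol. Among the 36 steps of its class computed alike the median move is +1.7 kcal/mol; between +0.9 kcal/mol and +2.2 kcal/mol lie eight of ten: this step lies inside that span. For a next step computed alike expect the barrier at ωB97M-V/def2-TZVP within 0.8 kcal/mol of its barrier at M06-2X/def2-TZVP plus the class's median: in the class itself that held for eight of ten or more of the steps. On this step itself the barrier at M06-2X/def2-TZVP lies 1.4 kcal/mol from the one at ωB97M-V/def2-TZVP; the median added brings it to 23.3 kcal/mol, 0.3 kcal/mol away: within the allowance. This step is one of the 36 steps counted.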